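The ring in which the bonds change has five atoms, and the structures name them: `CC(=O)[C:5](C)=[N+:3]=[N-:7].CN(C)C(=O)[C:8]#[N:9]>>CC(=O)[C@:5]1(C)[N:3]=[N:7][N:9]=[C:8]1C(=O)N(C)C`. From `CC(=O)[C:5](C)=[N+:3]=[N-:7]` come C5, which carries the acetyl and methyl groups, then N3 and the terminal N7. From `CN(C)C(=O)[C:8]#[N:9]` come C8, which carries the dimethylamide group, and the terminal N9. Two bonds form, C5-C8 and N7-N9. C5-N3 drops to a single bond, and C8-N9 drops from a triple to a double bond. The drawing closes a ring of C5, N3, N7, N9 and C8.

The step drawn here, read from left to right, is a 1,3-dipolar cycloaddition of a diazo compound to a nitrile.

The drawing leaves several things open. How high is the barrier? From what zero does that height start? Does the number stay put when the method changes on the same structures, or when a continuum surrounds them? A sceptic asks for the terms of the count before accepting any figure: what follows is electronic energy at ωB97M-V/def2-TZVP on geometries from B3LYP-D3(BJ)/def2-SVP in the gas phase wherever nothing else is named, with each barrier counted from the separated molecules.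

On those terms the step has a barrier of 17.7 kcal/mol in electronic energy above the separated molecules at ωB97M-V/def2-TZVP//B3LYP-D3(BJ)/def2-SVP in the gas phase.

Two partners can also meet in a complex, and that minimum is a zero of its own. Taken from there, the same saddle point has a barrier of 27.7 kcal/mol in electronic energy above the complex of the two partners at ωB97M-V/def2-TZVP//B3LYP-D3(BJ)/def2-SVP in the gas phase.

How far apart do the two zeros lie on the method that supplied the geometries?

Counted from the complex of the two partners the barrier in electronic energy at B3LYP-D3(BJ)/def2-SVP in the gas phase is 12.7 kcal/mol higher than counted from the separated molecules. Keep basis-set superposition in mind: with a double-zeta basis, partners that sit close use each other's basis functions, so the complex and the saddle point both come out a few kcal/mol too low relative to the separated molecules.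

Next comes the method. What does each one give for identical structures?

On the geometries optimised at B3LYP-D3(BJ)/def2-SVP, the saddle point's and those of the minima on both sides, the barrier in electronic energy above the separated molecules in the gas phase comes to 14.7 kcal/mol at B3LYP-D3(BJ)/def2-SVP, 18.8 kcal/mol at B3LYP-D3(BJ)/def2-TZVP, 18.0 kcal/mol at M06-2X/6-311+G(d,p) and 17.7 kcal/mol at ωB97M-V/def2-TZVP.

Each shift needs its own statement. Set against B3LYP-D3(BJ)/def2-SVP, B3LYP-D3(BJ)/def2-TZVP//B3LYP-D3(BJ)/def2-SVP raises the barrier, counted from the separated molecules, by 4.1 kcal/mol, both in electronic energy in the gas phase. Likewise, set against B3LYP-D3(BJ)/def2-SVP, M06-2X/6-311+G(d,p)//B3LYP-D3(BJ)/def2-SVP raises the barrier, counted from the separated molecules, by 3.3 kcal/mol, both in electronic energy in the gas phase.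

The surroundings remain to be tested. What does each continuum do to the count?

Going from the gas phase to a conductor-like polarizable continuum model of acetonitrile at B3LYP-D3(BJ)/def2-SVP, in electronic energy, raises the barrier, counted from the separated molecules, by 1.5 kcal/mol. Then, going from the gas phase to the SMD (solvation model based on density) continuum model of acetonitrile at B3LYP-D3(BJ)/def2-SVP, in electronic energy, moves the barrier, counted from the separated molecules, by 0.8 kcal/mol, which counts as about the same. Next, going from the gas phase to a conductor-like polarizable continuum model of toluene at B3LYP-D3(BJ)/def2-SVP, in electronic energy, moves the barrier, counted from the separated molecules, by 0.8 kcal/mol, which counts as about the same. Finally, going from the gas phase to the SMD (solvation model based on density) continuum model of toluene at B3LYP-D3(BJ)/def2-SVP, in electronic energy, raises the barrier, counted from the separated molecules, by 1.2 kcal/mol.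

Where does the step lead?

The path has a reaction energy in electronic energy between the minima at the two ends of the path at B3LYP-D3(BJ)/def2-SVP in the gas phase that comes to 5.9 kcal/mol.

The step has a reaction energy in electronic energy between the minima at the two ends of the path at ωB97M-V/def2-TZVP//B3LYP-D3(BJ)/def2-SVP in the gas phase that comes to -1.4 kcal/mol.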